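The forecaster had the drawn structures, the list of bonds that change, the level and the medium in front of it. Every energy, length and bond order of the calculation stayed out of its sight.

The reaction as drawn is `C[C:8](=O)[CH:1](C)[NH:4]C.[NH:6]=[CH2:2]>>C[C:8](=O)[N:4](C)[CH:1](C)[CH2:2][NH2:6]`. Partner A is `C[NH:4][CH:1](C)[C:8](C)=O`, which bears C1, N4, H4 and C8, and partner B is `[CH2:2]=[NH:6]`, which bears C2 and N6.

What do the structures say must happen? In partner A, C1 carries a methyl group, the acetyl carbon C8 and the nitrogen N4, and N4 carries a methyl group and H4. In the product, C8 is bonded to N4, C1 is joined to C2, and the former H4 stands on N6. So C1-C8 breaks, N4-C8 forms, C1-C2 forms, N4-H4 breaks, N6-H4 forms and C2-N6 drops to a single bond.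

What should such a step cost? The forecaster pictured an acyl group bridging C1 and N4, with C1 bonding to C2 and H4 between two nitrogens. The forecaster reasoned that the electronic reorganisation would be extensive and that none of the partial bonds would be well stabilised. It expected no help with the charge separation of the proton transfer. The forecaster concluded that all of this should go into the barrier.

Where should the transition state lie? The forecaster reasoned that an exothermic reaction with heavy reorganisation would have a central transition state.

And the proton? The forecaster assumed that N4 and N6 would be of similar basicity. H4 should then sit nearly midway between them, closer to N4 than to N6.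

Now the calculation, one question at a time. How many stages does the path have? The path runs in one stage, and the saddle point carries a single imaginary frequency of 672i cm-1. The reacting atoms form a ring of six atoms at this transition state.

Where does the proton stand at that point? For N6-H4, the calculation has an N6-H4 distance of 1.02 Å at the product end of the path and an N6-H4 distance of 1.14 Å at the transition state. The forecast of 1.38 Å for N6-H4 came out 0.24 Å too long. For N4-H4, the path holds an N4-H4 distance of 1.02 Å at the reactant end of the path and an N4-H4 distance of 1.51 Å at the transition state. The forecast of 1.22 Å for N4-H4 came out 0.29 Å too short. The motion of the saddle point belongs to this proton's bonds: N4-H4 makes up 60% of the stretching of the several forming and breaking bonds in the imaginary mode, and N6-H4 makes up 20% of the stretching of the several forming and breaking bonds in the imaginary mode.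

What of the bonds around C8 and C1? The optimised structure has an N4-C8 distance of 1.52 Å at the transition state, a C1-C8 distance of 1.73 Å and a C1-C2 distance of 2.57 Å.

How far has each bond come on its way? Bond orders are Wiberg bond orders in the IAO basis and charges are IAO charges, at B3LYP-D3(BJ)/def2-SVP. C1-C2 has made 24% of its change in bond order at the transition state, and C1-C8 has made 41% of its change in bond order. N4-C8 has made 63% of its change in bond order, while N6-H4 has made 66% of its change in bond order. N4-H4 has made 69% of its change in bond order, and on average the several forming and breaking bonds stand at 52% of their change in bond order. The blind forecast that the transition state would be central holds: this is a central transition state.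

How do the bonds run along the path? Along the path N4-C8 changes before C1-C2, and along the path N4-H4 and N6-H4 change together.

Which pair of frontier orbitals stands nearer? The gap from the HOMO of partner B to the LUMO of partner A at B3LYP-D3(BJ)/def2-SVP, 6.8 eV, is larger than the gap from the HOMO of partner A to the LUMO of partner B at B3LYP-D3(BJ)/def2-SVP, 5.8 eV.

What does it cost to reach this shape? Energies are given in electronic energy at ωB97M-V/def2-TZVP//B3LYP-D3(BJ)/def2-SVP in the gas phase, unless something else is named, and a barrier is counted from the separated molecules. The saddle point requires 92.9 kcal/mol of electronic energy to distort partner A into its transition-state shape at B3LYP-D3(BJ)/def2-SVP in the gas phase. The second cost is 4.3 kcal/mol of electronic energy to distort partner B into its transition-state shape at B3LYP-D3(BJ)/def2-SVP in the gas phase. Against these stands an electronic interaction energy of -45.2 kcal/mol between the two distorted partners at the transition state at B3LYP-D3(BJ)/def2-SVP in the gas phase.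

How high, then, is the barrier? With the saddle point and the minima on both sides kept as optimised at B3LYP-D3(BJ)/def2-SVP, the barrier in electronic energy above the separated molecules in the gas phase comes to 51.9 kcal/mol at B3LYP-D3(BJ)/def2-SVP, 61.5 kcal/mol at M06-2X/def2-TZVP and 65.6 kcal/mol at ωB97M-V/def2-TZVP. The blind forecast of 58.0 kcal/mol for the barrier in electronic energy above the separated molecules at ωB97M-V/def2-TZVP//B3LYP-D3(BJ)/def2-SVP in the gas phase came out 7.6 kcal/mol too low.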